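Bonds to make and bonds to break, read from the labels: `C[N+:8](=[CH2:7])[CH-:3]N.C[CH3:4]>>C[N:8]([CH2:7][CH2:4]C)[CH2:3]N`. In this step, as in every member of its class, a carbon-carbon bond forms, a carbon-hydrogen bond forms, a carbon-hydrogen bond breaks and a carbon-nitrogen double bond becomes a single bond; the members are steps that start from two molecules, all from a public data set and recomputed here. The sorting looks at the changing bonds and at which of them share an atom, at nothing beyond in the molecules; the members hold up to 9 non-hydrogen atoms.

C7-C4 and C3-H4 are the two bonds to make, and C4-H4 is the one to break. The charged partner, `[CH2:7]=[N+:8](C)[CH-:3]N`, is a chain of three heavy atoms, C7, N8 and C3, and it carries both formal charges: plus on N8, minus on C3. C7 is a bare methylene end, double-bonded to N8. N8 also carries a methyl group and is joined to C3 by a single bond as drawn. C3 holds one hydrogen and an amino group. The other partner is plain ethane, `C[CH3:4]`, a molecule with no functional group to work with: C4 is one of its two carbons, bearing H4 and a methyl group. H4 passes from C4 to C3. C4 attaches to C7, and C7-N8 drops to a single bond. At the saddle point the reacting atoms C3, N8, C7, C4 and H4 form a ring of five atoms. The product, `C[CH2:4][CH2:7][N:8](C)[CH2:3]N`, is an uncharged tertiary amine: the new C7-C4 bond gives N8 a propyl chain beside its methyl group, and C3 is now a methylene carrying the amino group.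

On geometries from B3LYP-D3(BJ)/def2-SVP throughout: electronic energies in the gas phase, with barriers from the separated molecules. From B3LYP-D3(BJ)/def2-SVP to ωB97M-V/def2-TZVP this step's barrier goes from 33.4 kcal/mol to 38.3 kcal/mol: by +4.9 kcal/mol. That move has a median of +3.3 kcal/mol in its class (54 steps computed alike) and runs from +0.2 kcal/mol to +5.4 kcal/mol in eight of ten: this step lies inside that span. A next step of this class computed alike: its barrier at B3LYP-D3(BJ)/def2-SVP plus the class's median, give or take 3.1 kcal/mol, is what to expect at ωB97M-V/def2-TZVP: it held in eight of ten or more of these steps. Left as it stands, this step's 33.4 kcal/mol at B3LYP-D3(BJ)/def2-SVP lies 4.9 kcal/mol from its barrier at ωB97M-V/def2-TZVP; once the median is added the distance is 1.6 kcal/mol (the sum: 36.7 kcal/mol): within the allowance. This step is itself among the 54 steps counted.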